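`C/C(Br)=[C:9]1/[CH2:2][C:3](=O)[O:1]1`

The bonds to watch are C2-C9, C3-O1, C2-C3 and O1-C9, all four in the reaction `C/C(Br)=[C:9]1/[CH2:2][C:3](=O)[O:1]1>>CC(Br)=[C:9]=[O:1].O=[C:3]=[CH2:2]`. The step drawn here, read from left to right, is a [2+2] cycloreversion of a 4-alkylidene beta-lactone to two ketenes.

The reactant `C/C(Br)=[C:9]1/[CH2:2][C:3](=O)[O:1]1` is built on a four-membered ring, and the ring atoms run O1, C3, C2, C9 and back to O1. O1 is the ring oxygen, joined by single bonds to C3 and to C9. C3 is the carbonyl carbon of the lactone: it bears a doubly bonded oxygen outside the ring, and that oxygen stays on C3 through the step. C2 is a methylene group with two hydrogens, and it links C3 to C9. C9 bears the alkylidene group outside the ring: a double bond from C9 to a carbon that carries a bromine and a methyl group. That outer carbon, its bromine and its methyl group stay as drawn, and so does its double bond to C9.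

The ring gives way at two opposite sides: C2-C9 breaks, and C3-O1 breaks. These two bonds share no atom, and the ring parts into two fragments, one holding C2 and C3, the other holding O1 and C9. No bond forms between new partners: each bonded pair in the two products is already bonded in the reactant. The two ring bonds that survive each rise to a double bond. C2-C3 becomes a double bond in `[CH2:2]=[C:3]=O`, where C3 now bears two double bonds, one to C2 and one to its oxygen. O1-C9 becomes a double bond in `CC(Br)=[C:9]=[O:1]`, where C9 now bears two double bonds, one to O1 and one to the carbon with the bromine and the methyl group.

Both barriers count from the reactant at its lowest located minimum, at B3LYP-D3(BJ)/def2-SVP, with geometries and harmonic frequencies of that level, as an ideal gas at 298.15 K and 1 atm; in this class one molecule passes through the saddle point. A Gibbs free energy of activation adds to the electronic barrier the changes in zero-point energy, thermal enthalpy and, times minus the temperature, entropy. A correction of -3.1 kcal/mol leads from 47.2 kcal/mol in electronic energy to 44.1 kcal/mol in free energy. By itself the entropy term is -0.8 kcal/mol: on one molecule's way to the saddle point, translation and nearly all rotation stay as they were. In the 55 reactions counted for this class the median correction is -3.2 kcal/mol, four in five from -3.7 kcal/mol to -2.8 kcal/mol; here it lies inside that range. For a further reaction of the class: its electronic barrier less 3.2 kcal/mol, margin 0.5 kcal/mol: enough in at least four of five counted reactions. 47.2 kcal/mol less 3.2 kcal/mol leaves 44.0 kcal/mol; computed: 44.1 kcal/mol; the gap, 0.1 kcal/mol, lies inside the margin.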